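`O=S(=O)(c1ccccc1)[C:4]([CH:1]=[CH2:3])=[CH2:9].FC[CH:6]=[O:8]`

The phenylsulfonyl group sits on C4, an inner carbon of the diene, and C4 carries a methylene end, C9, and a vinyl arm that runs through C1 to C3. On the other partner a fluoromethyl group sits on the aldehyde carbon C6, which is double-bonded to O8. The reaction as drawn is `O=S(=O)(c1ccccc1)[C:4]([CH:1]=[CH2:3])=[CH2:9].FC[CH:6]=[O:8]>>O=S(=O)(c1ccccc1)[C:4]1=[CH:1][CH2:3][O:8][C@H:6](CF)[CH2:9]1`. The step drawn here, read from left to right, is a hetero-Diels-Alder reaction of a diene with a heterodienophile.

Two bonds form, C9-C6 and C3-O8, and they close a six-membered ring. C4-C1 rises to a double bond, while C9-C4, C1-C3 and C6-O8 each drop to a single bond.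

The forecaster reasoned that the sulfonyl group draws electron density from the diene. It reasoned that the aldehyde is electron-poor as well, so neither partner would be the electron-rich one such a step would like. The fluoromethyl group should help a little by making C6 more electrophilic. From that one would expect a barrier somewhat above the all-carbon version. Trading a carbon-oxygen double bond and two carbon-carbon double bonds for two single bonds and one conjugated double bond should pay off in energy. The sulfonyl group should stabilize the adduct through conjugation with the new double bond. The forecaster expected less gain than in the all-carbon version because it thought the carbonyl pi bond strong.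

For the height of the climb, one convention comes first: unless something else is named, an energy here is an electronic energy at ωB97M-V/def2-TZVP on geometries from B3LYP-D3(BJ)/def2-SVP in the gas phase and a barrier is counted from the separated molecules. The calculation finds a 21.2 kcal/mol barrier in electronic energy above the separated molecules at ωB97M-V/def2-TZVP//B3LYP-D3(BJ)/def2-SVP in the gas phase. The blind forecast of 27.0 kcal/mol for the barrier in electronic energy above the separated molecules at ωB97M-V/def2-TZVP//B3LYP-D3(BJ)/def2-SVP in the gas phase proved 5.8 kcal/mol too high.

That figure is one of several for the same saddle point. Next comes a 23.7 kcal/mol barrier in electronic energy with zero-point energy above the separated molecules at ωB97M-V/def2-TZVP//B3LYP-D3(BJ)/def2-SVP in the gas phase. The enthalpy of activation is the heat content of the saddle point minus that of the starting point, vibrations and thermal motion included. Enthalpy brings a 22.6 kcal/mol barrier in enthalpy above the separated molecules at ωB97M-V/def2-TZVP//B3LYP-D3(BJ)/def2-SVP in the gas phase. Free energy brings a 37.8 kcal/mol barrier in free energy (harmonic, 1 atm) above the separated molecules at ωB97M-V/def2-TZVP//B3LYP-D3(BJ)/def2-SVP in the gas phase. Another treatment of the low modes yields a 38.1 kcal/mol barrier in free energy (low modes after Grimme, 1 atm) above the separated molecules at ωB97M-V/def2-TZVP//B3LYP-D3(BJ)/def2-SVP in the gas phase. A change of standard state yields a 35.9 kcal/mol barrier in free energy (harmonic, 1 M) above the separated molecules at ωB97M-V/def2-TZVP//B3LYP-D3(BJ)/def2-SVP in the gas phase. With both changes in place, the figure is a 36.2 kcal/mol barrier in free energy (low modes after Grimme, 1 M) above the separated molecules at ωB97M-V/def2-TZVP//B3LYP-D3(BJ)/def2-SVP in the gas phase.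

All of these count from the separated molecules. The two partners can also settle into a complex, and that is a second starting point. From there the climb is a 26.3 kcal/mol barrier in electronic energy above the complex of the two partners at ωB97M-V/def2-TZVP//B3LYP-D3(BJ)/def2-SVP in the gas phase. The same start in free energy has a 31.3 kcal/mol barrier in free energy (harmonic, 1 atm) above the complex of the two partners at ωB97M-V/def2-TZVP//B3LYP-D3(BJ)/def2-SVP in the gas phase. Counted from the complex of the two partners the barrier in electronic energy at B3LYP-D3(BJ)/def2-SVP in the gas phase is 8.7 kcal/mol higher than counted from the separated molecules. The depth of the complex is no sharp number here: in a double-zeta basis close partners borrow each other's basis functions, and that lowers both the complex and the transition state by a few kcal/mol against the separated molecules.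

The step ends with a reaction energy that comes to -33.2 kcal/mol in electronic energy between the separate, relaxed molecules of the two sides at ωB97M-V/def2-TZVP//B3LYP-D3(BJ)/def2-SVP in the gas phase. The blind forecast of -21.0 kcal/mol for the reaction energy in electronic energy between the separate, relaxed molecules of the two sides at ωB97M-V/def2-TZVP//B3LYP-D3(BJ)/def2-SVP in the gas phase proved 12.2 kcal/mol too high. The path shows a reaction energy that comes to -24.4 kcal/mol in electronic energy between the minima at the two ends of the path at ωB97M-V/def2-TZVP//B3LYP-D3(BJ)/def2-SVP in the gas phase. The same path also shows a reaction energy that comes to -21.5 kcal/mol in electronic energy between the minima at the two ends of the path at B3LYP-D3(BJ)/def2-SVP in the gas phase.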